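`COc1cccc([N@@+:6](C)([CH2:9][C:4]#[CH:1])[O-:7])c1`

Four groups sit on the nitrogen N6 of the reactant `COc1cccc([N@@+:6](C)([CH2:9][C:4]#[CH:1])[O-:7])c1`: a methyl group, a phenyl ring with a methoxy group meta to N6, the oxygen O7 and a propargyl chain attached through its methylene carbon C9. The product is `COc1cccc([N:6](C)[O:7][CH:1]=[C:4]=[CH2:9])c1`. The step drawn here, read from left to right, is a [2,3] shift of propargylamine N-oxides to O-allenyl hydroxylamines. In the reactant, N6 bears a formal positive charge and O7, bonded to N6 alone, bears a formal negative charge. The four different groups make N6 a stereocentre, and the drawing specifies its configuration. The chain runs from C9 through C4 to C1, with a triple bond between C4 and C1, and C1 carries one hydrogen. On the product side, C1-O7 is a new bond and C9-N6 is gone. N6 is now neutral and has three substituents: the methyl group, the ring and O7. O7, also neutral, links N6 to C1. C4-C9 rises to a double bond. C1-C4, drawn triple in the reactant, is drawn double in the product. C4 stands between these two double bonds as the middle carbon of an allene, and C9 is its methylene end. The comparison is of electronic energies in the gas phase; by reaction energy is meant the difference between the reactant and the product, each at its lowest located minimum; the geometries come from B3LYP-D3(BJ)/def2-SVP and stay the same at both levels. The reaction energy of this step is -28.9 kcal/mol at B3LYP/def2-SVP, -26.0 kcal/mol at B3LYP-D3(BJ)/def2-SVP: the reaction energy shifts by +2.9 kcal/mol. Among the 36 steps counted for this class, the shift has a median of +2.6 kcal/mol, eight of ten from +0.5 kcal/mol to +3.1 kcal/mol; among those counted, this step lies inside that span. Given a further step of the class, the reaction energy at B3LYP-D3(BJ)/def2-SVP is estimated as the one at B3LYP/def2-SVP plus 2.6 kcal/mol, give or take 2.1 kcal/mol, that span's farthest reach from its median; the margin is on the shift between the two levels alone, not on how accurate either level is; the margin, 2.1 kcal/mol, is more than half of the median's 2.6 kcal/mol: the rule tells which way the reaction energy shifts rather than by how much. Applied to this step, the rule turns -28.9 kcal/mol into -26.3 kcal/mol (plus 2.6 kcal/mol); the value computed at B3LYP-D3(BJ)/def2-SVP is -26.0 kcal/mol, a gap of 0.3 kcal/mol, inside the margin; taken over unchanged, the value at B3LYP/def2-SVP would lie 2.9 kcal/mol from the one at B3LYP-D3(BJ)/def2-SVP. On the same geometries the more reliable ωB97M-V/def2-TZVP gives this step a reaction energy of -19.0 kcal/mol.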